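The structures in `C/[N:4]=[C:5](C)/[CH:9]=[C:7](/C(=O)C(F)(F)F)[CH3:3]>>C[NH:4]/[C:5](C)=[CH:9]\[C:7](C(=O)C(F)(F)F)=[CH2:3]` put the methyl carbon C3, with its hydrogen H3, on C7, and C7 also bears the trifluoroacetyl group. At the other end of the chain, C5 bears a methyl group, and the imine nitrogen N4 bears another. C9 links C7 to C5.

The step drawn here, read from left to right, is a [1,5] sigmatropic shift of hydrogen from a methyl group, cis to the imine carbon and facing the lone pair of nitrogen, to the nitrogen of a 1-azadiene, giving a dienamine.

In the drawing, H3-C3 breaks and H3-N4 forms. C3-C7 rises to a double bond and C9-C5 rises to a double bond, while C7-C9 drops to a single bond and C5-N4 drops to a single bond.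

The forecaster reasoned that nitrogen would take a hydrogen more willingly than an unsaturated carbon would. It reasoned that the trifluoroacetyl group and the extended conjugation should acidify the methyl group. Both effects were expected to trim the barrier against an all-carbon shift; the forecaster thought that bending the chain into a planar ring with partial loss of conjugation would hold it up. For the end of the step, the forecaster assumed that an imine would normally beat an enamine. It reasoned that push-pull stabilisation between the amino group and the trifluoroacetyl group should tip the balance toward the enamine (a mistaken premise, since the trifluoroacetyl group on C7 is cross-conjugated and the nitrogen lone pair cannot delocalise into it), and that the extra carbon-carbon double bond beside the carbonyl should help. It concluded that the step should run downhill.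

The barrier of this one saddle point can be quoted as several numbers, all of them correct. Here the level is ωB97M-V/def2-TZVP//B3LYP-D3(BJ)/def2-SVP in the gas phase, energies are told in electronic energy and a barrier is measured from the reactant at its lowest located minimum, save where something else is named. The bare electronic count gives a barrier of 28.3 kcal/mol at ωB97M-V/def2-TZVP//B3LYP-D3(BJ)/def2-SVP in the gas phase, in electronic energy, above the reactant at its lowest located minimum. The blind forecast of 31.0 kcal/mol for the barrier in electronic energy above the reactant at its lowest located minimum at ωB97M-V/def2-TZVP//B3LYP-D3(BJ)/def2-SVP in the gas phase turned out 2.7 kcal/mol too high.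

With zero-point energy in the count, the step has a barrier of 25.7 kcal/mol at ωB97M-V/def2-TZVP//B3LYP-D3(BJ)/def2-SVP in the gas phase, in electronic energy with zero-point energy, above the reactant at its lowest located minimum. The enthalpy count yields a barrier of 25.0 kcal/mol at ωB97M-V/def2-TZVP//B3LYP-D3(BJ)/def2-SVP in the gas phase, in enthalpy, above the reactant at its lowest located minimum. Harmonic free energy then shows a barrier of 27.1 kcal/mol at ωB97M-V/def2-TZVP//B3LYP-D3(BJ)/def2-SVP in the gas phase, in free energy (harmonic, 1 atm), above the reactant at its lowest located minimum.

The treatment of low modes after Grimme gives each vibration an entropy between that of a harmonic oscillator and that of a free rotor, the closer to the rotor the softer the vibration, while zero-point energy and enthalpy stay harmonic. That treatment delivers a barrier of 26.6 kcal/mol at ωB97M-V/def2-TZVP//B3LYP-D3(BJ)/def2-SVP in the gas phase, in free energy (low modes after Grimme, 1 atm), above the reactant at its lowest located minimum.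

The standard state comes next: the harmonic treatment gives a barrier of 27.1 kcal/mol at ωB97M-V/def2-TZVP//B3LYP-D3(BJ)/def2-SVP in the gas phase, in free energy (harmonic, 1 M), above the reactant at its lowest located minimum, and the treatment of low modes gives a barrier of 26.6 kcal/mol at ωB97M-V/def2-TZVP//B3LYP-D3(BJ)/def2-SVP in the gas phase, in free energy (low modes after Grimme, 1 M), above the reactant at its lowest located minimum.

All of these counts start from the reactant at its lowest located minimum. The minimum at the reactant end of the path is a starting point of its own, and from it the climb comes out as a barrier of 28.3 kcal/mol at ωB97M-V/def2-TZVP//B3LYP-D3(BJ)/def2-SVP in the gas phase, in electronic energy, above the minimum at the reactant end of the path.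

The step leads to the dienamine `C=C(/C=C(/C)NC)C(=O)C(F)(F)F`. The path ends with a 3.2 kcal/mol reaction energy at ωB97M-V/def2-TZVP//B3LYP-D3(BJ)/def2-SVP in the gas phase, in electronic energy, between the minima at the two ends of the path. Beside it stands a 3.2 kcal/mol reaction energy at ωB97M-V/def2-TZVP//B3LYP-D3(BJ)/def2-SVP in the gas phase, in electronic energy, between the reactant and the product, each at its lowest located minimum. Next comes a 2.2 kcal/mol reaction energy at B3LYP-D3(BJ)/def2-SVP in the gas phase, in electronic energy, between the minima at the two ends of the path. The blind forecast of -3.0 kcal/mol for the reaction energy in electronic energy between the reactant and the product, each at its lowest located minimum at ωB97M-V/def2-TZVP//B3LYP-D3(BJ)/def2-SVP in the gas phase turned out 6.2 kcal/mol too low.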